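Question: for the addition of `CNC=O` across the carbon-carbon double bond of `C/C=C/O`, trace the path from reactants to product and say where the transition state lies, how high it stands and in what sequence the bonds change.

Answer. Begin at the reactant end, with every bond still as drawn. The enol `C/[CH:5]=[CH:8]/O` has a double bond between C5 and C8. C5 bears a methyl group, and C8 bears the hydroxyl group. The formamide `C[NH:3][CH:1]=O` has the nitrogen N3, which carries a methyl group and a hydrogen, bonded to the formyl carbon C1. The product is `C[CH:5]([CH:8](O)[CH:1]=O)[NH:3]C`. Reading the two sides against each other gives the list of changes. C1-C8 forms, which puts the formyl group on the carbon that bears the hydroxyl group. N3-C5 forms, which puts the methylamino group on the neighbouring carbon. N3-C1 breaks, so the formamide is split into its two parts, and each part ends on one carbon of the former double bond. C8-C5 drops to a single bond. The whole reaction is `C/[CH:5]=[CH:8]/O.C[NH:3][CH:1]=O>>C[CH:5]([CH:8](O)[CH:1]=O)[NH:3]C`. The four reacting atoms C1, N3, C5 and C8 make up a ring of four atoms at the transition state.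

Three things are open. Where on the path does the transition state lie? How high is it? Do the changes at C1 come one after the other, the new bond to C8 and the loss of the bond to N3?

Two conventions are needed for what comes next. On energies: unless something else is named, an energy here is an electronic energy at B3LYP-D3(BJ)/def2-SVP in the gas phase, and a barrier is counted from the complex of the two partners. On bonding: the charges are IAO charges and the bond orders are of Wiberg's kind, in the IAO basis.

Now walk the path. At its start, look at the two contacts across the ring and at the amide bond that closes it: 3% into the stretch of the path in which the bonds change, the electronic energy at B3LYP-D3(BJ)/def2-SVP in the gas phase stands at 29.8 kcal/mol above the complex of the two partners; C1-C8 is 2.28 Å long (bond order 0.07), N3-C5 is 2.40 Å long (0.01), N3-C1 is 1.40 Å long (1.11).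

The next thing to find is the top. In the calculation, the transition state lies at 31% of the stretch of the path in which the bonds change. The four-membered arrangement there is worth a look bond by bond: 31% into the stretch of the path in which the bonds change, the electronic energy at B3LYP-D3(BJ)/def2-SVP in the gas phase stands at 58.7 kcal/mol above the complex of the two partners; C1-C8 is 1.86 Å long (bond order 0.52), N3-C5 is 2.06 Å long (0.35), N3-C1 is 1.55 Å long (0.82). As a height, this is a 58.7 kcal/mol barrier in electronic energy above the complex of the two partners at B3LYP-D3(BJ)/def2-SVP in the gas phase. A single-point energy on the same geometry yields a 60.2 kcal/mol barrier in electronic energy above the complex of the two partners at ωB97M-V/def2-TZVP//B3LYP-D3(BJ)/def2-SVP in the gas phase.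

What does the molecule look like on the product side of the top? The bond to watch now is the one between the nitrogen and the formyl carbon, beside the two new bonds that hold the fragments to the carbon chain: 76% into the stretch of the path in which the bonds change, the electronic energy at B3LYP-D3(BJ)/def2-SVP in the gas phase stands at 23.2 kcal/mol above the complex of the two partners; C1-C8 is 1.58 Å long (bond order 0.89), N3-C5 is 1.50 Å long (0.94), N3-C1 is 1.93 Å long (0.34).

That leaves the sequence at C1, the atom that trades one partner for another. Each bond has a mark on the path at which its change can be located. For the new bond, C1-C8 reaches half of its change at 29% of the stretch of the path in which the bonds change. For the bond that is given up, N3-C1 reaches half of its change at 53% of that stretch. The computed verdict on these two is that along the path N3-C1 lags behind C1-C8.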